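What can be read off the drawings before any number is asked for? The first partner is `[H]/N=[CH:4]\[N:8]=C`. Its carbon C4 carries one hydrogen, is doubly bonded to a nitrogen that bears a hydrogen, and is singly bonded to N8. N8 in turn is doubly bonded to a terminal methylene carbon. The second partner is `N[C:6]#[N:7]`, in which C6 carries an amino group and is triply bonded to N7. The product is `[H]/N=[CH:4]\[N:7]=[C:6](\N)[N:8]=C`. There C6 still carries its amino group, but it stands between N7 and N8, and N7 is now the atom attached to C4. So the list of changes is short: C6-N8 forms, N7-C4 forms, and C4-N8 breaks. The four labelled atoms make a ring of four at the transition state.

What would one expect from this alone? The forecaster reasoned that N8 should be the most nucleophilic site of its molecule. It reasoned that C6 should be a good place for a lone pair to attack, and that the amino group could steady the positive character arising there. The forecaster concluded that C6-N8 would change ahead of N7-C4, and that N7 would swing toward C4 only afterwards. The old C4-N8 bond was expected to give way at the end. From this sequence the forecaster inferred that the path would run in two phases, an addition that builds the ring and then a fragmentation. It thought that the transition state would nevertheless be central. The forecaster judged that a four-membered exchange should be costly even with helpful polarity, and it named a value for the barrier accordingly.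

Each of these points needs a number. Two conventions have to be fixed beforehand. On energies: unless something else is named, an energy here is an electronic energy at B3LYP-D3(BJ)/def2-SVP in the gas phase, and a barrier is counted from the complex of the two partners. On bonding, the bond orders are of Wiberg's kind, in the IAO basis.

Where do the three bonds stand in the middle of the stretch? In the calculation, 50% into the stretch of the path in which the bonds change, the electronic energy at B3LYP-D3(BJ)/def2-SVP in the gas phase stands at 48.6 kcal/mol above the complex of the two partners; C6-N8 is 1.47 Å long (bond order 0.88), N7-C4 is 2.02 Å long (0.34), C4-N8 is 1.59 Å long (0.76). The top of the profile lies close by: the transition state comes at 55% of the stretch of the path in which the bonds change.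

How high is that top? The path's own level yields a barrier in electronic energy above the complex of the two partners at B3LYP-D3(BJ)/def2-SVP in the gas phase that comes to 49.1 kcal/mol. A single-point check on the same geometry returns a barrier in electronic energy above the complex of the two partners at ωB97M-V/def2-TZVP//B3LYP-D3(BJ)/def2-SVP in the gas phase that comes to 53.6 kcal/mol. Regarding the height, the blind forecast of 37.0 kcal/mol for the barrier in electronic energy above the complex of the two partners at B3LYP-D3(BJ)/def2-SVP in the gas phase came out 12.1 kcal/mol too low.

Which bond moves when? C6-N8 is half changed at 25% of the stretch of the path in which the bonds change. For the second new bond, N7-C4 is half changed at 62% of that stretch. Concerning the sequence, the blind forecast that C6-N8 would change before N7-C4 along the path holds: along the path N7-C4 lags behind C6-N8. As to where the saddle point lies, the forecast that the transition state would be central holds: judged by how far the bond changes have come, the transition state is central.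

Is there any break in the course of the path? The forecast that the path would run in two stages does not hold: the path has a single stage.

What remains to be looked at is the product end, where the four atoms no longer make a ring as drawn. The computed path shows that 99% into the stretch of the path in which the bonds change, the electronic energy at B3LYP-D3(BJ)/def2-SVP in the gas phase stands at 4.3 kcal/mol above the complex of the two partners; C6-N8 is 1.39 Å long (bond order 1.06), N7-C4 is 1.46 Å long (1.01), C4-N8 is 2.21 Å long (0.06).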